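Which bonds have to be made and broken in `C[N-:5][N+:2]#[C:8]C(F)(F)F.C[C:3](C)=[CH2:6]>>C[N:5]1[N:2]=[C:8](C(F)(F)F)[CH2:6][C:3]1(C)C`? Two bonds form: C8-C6 and N5-C3. No bond breaks outright. C8-N2 drops from a triple to a double bond, and C6-C3 drops to a single bond. N5-N2 is drawn as a single bond on both sides of the arrow.

Now walk along the first reactant, atom by atom. A methyl group stands on N5, and N5 carries a formal minus charge. N5 is joined to N2, which carries a formal plus charge. N2 is joined by the triple bond to C8, and C8 bears the trifluoromethyl group. So you have a chain of three atoms, N5, N2 and C8, with a new bond due at each end.

What does the second reactant offer? Its double bond joins two different carbons: C3 carries two methyl groups, and C6 is the methylene end. Which end goes where? The product answers that: C6 is bonded to C8, and C3 is bonded to N5. Your eye can now close the ring in `C[N:5]1[N:2]=[C:8](C(F)(F)F)[CH2:6][C:3]1(C)C`. Count it: N5, N2, C8, C6, C3, five atoms as drawn. N2 and C8 share a double bond there, and the product carries no formal charge. The trifluoromethyl group and the three methyl groups stay on their atoms from start to finish.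

And the saddle point between the two ends? C8-C6 and N5-C3 form in the same step, and at the saddle point the reacting atoms form a ring of five atoms. How high is that pass?

No structure was relaxed in a solvent: each number there rests on single points at the gas-phase geometries and is set against the gas phase; energies are electronic, at B3LYP-D3(BJ)/def2-SVP, the barrier counted from the complex of the two partners; 0.5 kcal/mol or less counts as about the same. Across this saddle point the calculation gives a barrier of 8.6 kcal/mol in the gas phase. The conductor-like model raises the barrier by 1.2 kcal/mol in acetonitrile and raises it by 0.6 kcal/mol in toluene. SMD raises the barrier by 1.2 kcal/mol in acetonitrile and raises it by 0.5 kcal/mol in toluene: the second counts as about the same as in the gas phase. Which of the two continuum models is used, the conductor-like one or SMD, moves the barrier by no more than 0.5 kcal/mol for either solvent. The charges are IAO charges. The labelled atoms are the three atoms of the chain, N5, N2 and C8, and the two alkene carbons, C3 and C6: at them C8-C6 and N5-C3 form, C8-N2 drops to a double bond, C6-C3 drops to a single bond, and N5-N2 is drawn single throughout. The labelled atoms bear 0.11 e less charge, whatever its sign, at the transition state than at the reactant end of the path. In every 100 steps computed alike whose labelled atoms bear over 0.10 e less charge, signs aside, at the transition state, acetonitrile in the conductor-like model lowers the barrier in 31, raises it in 34 and leaves it about the same in 35: this step belongs to the 34 with the higher barrier; in SMD acetonitrile raises this step's barrier.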